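Student: How high is the barrier of this step, and how much does that number differ from one level of theory to another?

Tutor: Start with the drawing: `C[c:10]1[n:8][cH:11][cH:1][n:9][n:6]1.C[Se][CH:4]=[CH2:2]>>C[Se][C@@H:4]1[C@:10]2(C)[N:8]=[CH:11][C@@H:1]([N:9]=[N:6]2)[CH2:2]1`. In the six-membered ring of the first molecule, C10 carries the methyl group and stands between N8 and N6, while C1 carries a hydrogen and stands between C11 and N9. In the second molecule, C4 carries the methylseleno group and C2 is the methylene end. Two bonds form, C10-C4 and C1-C2. C4-C2 drops to a single bond, and N6-N9 and N8-C11 each rise to a double bond.

The step drawn here, read from left to right, is a Diels-Alder reaction of an azine with an alkene.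

How high is the saddle point on this route, and how much energy does the whole step release? The saddle point and the minima on both sides were optimised at B3LYP-D3(BJ)/def2-SVP in gas phase, and every other level here is a single point on those geometries. Barriers are counted from the separated molecules; unless something else is named they are given in electronic energy, in the gas phase, at B3LYP-D3(BJ)/def2-SVP. The calculation starts us off with a barrier of 17.5 kcal/mol in electronic energy above the separated molecules at B3LYP-D3(BJ)/def2-SVP in the gas phase. For the step as a whole, it finds a reaction energy in electronic energy between the separate, relaxed molecules of the two sides at B3LYP-D3(BJ)/def2-SVP in the gas phase that comes to -14.1 kcal/mol.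

What does M06-2X/6-31G(d) give? This single point yields a barrier of 18.8 kcal/mol in electronic energy above the separated molecules at M06-2X/6-31G(d)//B3LYP-D3(BJ)/def2-SVP in the gas phase. Beside it stands a reaction energy in electronic energy between the separate, relaxed molecules of the two sides at M06-2X/6-31G(d)//B3LYP-D3(BJ)/def2-SVP in the gas phase that comes to -20.4 kcal/mol. Set against B3LYP-D3(BJ)/def2-SVP, M06-2X/6-31G(d)//B3LYP-D3(BJ)/def2-SVP raises the barrier, counted from the separated molecules, by 1.3 kcal/mol, both in electronic energy in the gas phase.

The next level keeps that functional and changes the basis set, so what comes from M06-2X/def2-TZVP? Here the saddle point stands at a barrier of 22.6 kcal/mol in electronic energy above the separated molecules at M06-2X/def2-TZVP//B3LYP-D3(BJ)/def2-SVP in the gas phase. The two sides of the step are separated by a reaction energy in electronic energy between the separate, relaxed molecules of the two sides at M06-2X/def2-TZVP//B3LYP-D3(BJ)/def2-SVP in the gas phase that comes to -14.1 kcal/mol. Set against B3LYP-D3(BJ)/def2-SVP, M06-2X/def2-TZVP//B3LYP-D3(BJ)/def2-SVP raises the barrier, counted from the separated molecules, by 5.1 kcal/mol, both in electronic energy in the gas phase.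

Now take another functional, again with one basis set and then the other. The calculation has a barrier of 21.3 kcal/mol in electronic energy above the separated molecules at ωB97X-D/def2-SVP//B3LYP-D3(BJ)/def2-SVP in the gas phase. With it comes a reaction energy in electronic energy between the separate, relaxed molecules of the two sides at ωB97X-D/def2-SVP//B3LYP-D3(BJ)/def2-SVP in the gas phase that comes to -18.6 kcal/mol. Set against B3LYP-D3(BJ)/def2-SVP, ωB97X-D/def2-SVP//B3LYP-D3(BJ)/def2-SVP raises the barrier, counted from the separated molecules, by 3.8 kcal/mol, both in electronic energy in the gas phase.

Changing the basis set leads to a barrier of 25.2 kcal/mol in electronic energy above the separated molecules at ωB97X-D/def2-TZVP//B3LYP-D3(BJ)/def2-SVP in the gas phase. The step itself has a reaction energy in electronic energy between the separate, relaxed molecules of the two sides at ωB97X-D/def2-TZVP//B3LYP-D3(BJ)/def2-SVP in the gas phase that comes to -13.5 kcal/mol. Set against B3LYP-D3(BJ)/def2-SVP, ωB97X-D/def2-TZVP//B3LYP-D3(BJ)/def2-SVP raises the barrier, counted from the separated molecules, by 7.6 kcal/mol, both in electronic energy in the gas phase.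

One level remains. Its single point gives a barrier of 22.8 kcal/mol in electronic energy above the separated molecules at ωB97M-V/def2-TZVP//B3LYP-D3(BJ)/def2-SVP in the gas phase. For the full step, there is a reaction energy in electronic energy between the separate, relaxed molecules of the two sides at ωB97M-V/def2-TZVP//B3LYP-D3(BJ)/def2-SVP in the gas phase that comes to -17.3 kcal/mol. Set against B3LYP-D3(BJ)/def2-SVP, ωB97M-V/def2-TZVP//B3LYP-D3(BJ)/def2-SVP raises the barrier, counted from the separated molecules, by 5.3 kcal/mol, both in electronic energy in the gas phase.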